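Note to self: read this one forward, from the drawing. What the forecaster could see: the structures, the bonds that change, the level, the medium. What it could not see: any number of the calculation.

The step as drawn is `N#Cc1ccc([NH2+:2]/[C:1](=C\Cl)[O-:4])cc1.[OH2:5]>>N#Cc1ccc([NH:2]/[C:1](=C\Cl)[OH:4])cc1.[OH2:5]`. The step drawn here, read from left to right, is a proton transfer step of an addition of a nitrogen nucleophile to a heterocumulene (the proton moves in the zwitterion over one relay molecule). Partner A is `N#Cc1ccc([NH2+:2]/[C:1]([O-:4])=C\Cl)cc1`, which bears C1, N2, O4 and H2, and partner B is `[OH2:5]`, which bears O5 and H5.

Reading the drawing: C1 is bonded to N2 and to O4, and it has a double bond to a carbon that carries chlorine. N2 bears H2, a formal positive charge and an aryl ring with a cyano group para to it. O4 bears a formal negative charge. On the right, O4 carries the former H5, N2 is neutral, and a water molecule stands again, now holding H2. Two bonds form, H2-O5 and O4-H5, and two break, H2-N2 and O5-H5.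

The forecaster reasoned that one water molecule should bridge the two charged sites of partner A. It argued that the para cyano group should make the proton on N2 easy to lose. O4 was expected to stay a good proton acceptor, and both halves of the relay should run toward the product. The forecaster concluded that the climb from the complex should be small, and that the attraction inside the complex should offset much of the cost counted from the separated molecules. The forecaster judged H2 the easiest proton to move and pictured a central transition state. H2 should sit about midway between N2 and O5, while O5-H5 should be stretched only a little.

Now the geometry, beginning with the proton that leaves nitrogen. H2 starts with an H2-N2 distance of 1.05 Å at the reactant end of the path, and the optimised transition state has an H2-N2 distance of 1.32 Å at the transition state. For the forming bond to the water oxygen, the path ends with an H2-O5 distance of 0.97 Å at the product end of the path, and its saddle point has an H2-O5 distance of 1.20 Å at the transition state. The forecast of 1.25 Å for H2-O5 is 0.05 Å longer than the calculated value and counts as a hit.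

Then the bond inside the water molecule: O5-H5 opens the path with an O5-H5 distance of 0.99 Å at the reactant end of the path and reaches an O5-H5 distance of 1.09 Å at the transition state. The forecast of 1.15 Å for O5-H5 is 0.06 Å longer than the calculated value and counts as a hit.

The remaining contact is the one at the enolate oxygen, where the saddle point has an O4-H5 distance of 1.39 Å and the product end has an O4-H5 distance of 1.00 Å at the product end of the path. H2-O5 at the transition state, 1.20 Å, is shorter than O4-H5, 1.39 Å.

Lengths alone leave open how far each bond has come, so bond orders are the next thing to look at. By bond order is meant the Wiberg bond order in the IAO basis, by charge the IAO charge, at B3LYP-D3(BJ)/ma-def2-SVP (with p functions on hydrogen). Around H2, the saddle point has a bond order of 0.42 for H2-N2 at the transition state and a bond order of 0.45 for H2-O5. H2-N2 has made 45% of its change in bond order, and H2-O5 has made 46% of its change in bond order. H2-O5 and H2-N2 are about equally far along at the transition state.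

Around H5, the calculation has a bond order of 0.57 for O5-H5 at the transition state and a bond order of 0.29 for O4-H5. O5-H5 has made 31% of its change in bond order, and O4-H5 has made 31% of its change in bond order. At the transition state, O4-H5 and O5-H5 are about equally far along. Comparing the two new bonds, at the transition state, H2-O5 is further along than O4-H5. The path has a single stage, and the four forming and breaking bonds have made 38% of their change in bond order on average at the transition state. The blind forecast that the transition state would be central does not hold: the transition state is early.

Charge comes next, atom by atom. O5 shows -0.73 e on O5 at the reactant end of the path and -0.62 e on O5 at the transition state. N2 shows -0.23 e on N2 at the reactant end of the path and -0.29 e on N2 at the transition state. Between the two molecules, partner A has taken up 0.12 e of charge at the transition state, and partner B has given up 0.12 e of charge at the transition state.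

Now the energies. Unless something else is named, an energy here is an electronic energy at ωB97M-V/def2-TZVP on geometries from B3LYP-D3(BJ)/ma-def2-SVP (with p functions on hydrogen) in a conductor-like polarizable continuum model of water, and a barrier is counted from the separated molecules; the geometries were optimised in that medium too. Partner A carries an electronic distortion energy of partner A of 25.3 kcal/mol at B3LYP-D3(BJ)/ma-def2-SVP (with p functions on hydrogen) in a conductor-like polarizable continuum model of water. Partner B carries an electronic distortion energy of partner B of 7.1 kcal/mol at B3LYP-D3(BJ)/ma-def2-SVP (with p functions on hydrogen) in a conductor-like polarizable continuum model of water. Set against these stands an electronic interaction energy of -33.2 kcal/mol between the two distorted partners at the transition state at B3LYP-D3(BJ)/ma-def2-SVP (with p functions on hydrogen) in a conductor-like polarizable continuum model of water.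

For the step as a whole, the calculation has a reaction energy of -15.1 kcal/mol in electronic energy between the separate, relaxed molecules of the two sides at ωB97M-V/def2-TZVP//B3LYP-D3(BJ)/ma-def2-SVP (with p functions on hydrogen) in a conductor-like polarizable continuum model of water.

The climb to the saddle point comes out as a barrier of 7.5 kcal/mol in electronic energy above the complex of the two partners at ωB97M-V/def2-TZVP//B3LYP-D3(BJ)/ma-def2-SVP (with p functions on hydrogen) in a conductor-like polarizable continuum model of water.

The other starting point gives a barrier of 0.4 kcal/mol in electronic energy above the separated molecules at ωB97M-V/def2-TZVP//B3LYP-D3(BJ)/ma-def2-SVP (with p functions on hydrogen) in a conductor-like polarizable continuum model of water. The blind forecast of 5.0 kcal/mol for the barrier in electronic energy above the separated molecules at ωB97M-V/def2-TZVP//B3LYP-D3(BJ)/ma-def2-SVP (with p functions on hydrogen) in a conductor-like polarizable continuum model of water lies 4.6 kcal/mol over the calculated value.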